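Which bonds have to be made and broken in `[H]/[N:4]=[CH:8]/[C:3](=C)[CH:1](N)[OH:6]>>N[CH:1]=[O:6].C=[C:3]=[CH:8][NH2:4]`? Steps of two public data sets, computed anew, with the same pattern of forming, breaking and order-changing bonds between the same elements make up its class.

One bond is made: N4-H6, between the imine nitrogen and the hydrogen of the hydroxyl group. Two bonds are lost: O6-H6, which holds that hydrogen on oxygen, and C1-C3, the carbon-carbon bond that joins the two parts of the reactant. One neutral molecule goes in, two neutral molecules come out, and no atom on either side carries a formal charge.

What sits at the reacting atoms in the reactant? It is an open chain with no ring as drawn. C1 is a saturated carbon bearing the hydroxyl oxygen O6, an amino group, one hydrogen and C3. C3 bears a methylene end through a double bond and has single bonds to C1 and C8. C8 bears one hydrogen and is double-bonded to N4, and N4 bears a hydrogen of its own beside the double bond.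

Where does H6 have to go? It passes from O6 to N4, the two heteroatoms at the ends of the chain O6, C1, C3, C8, N4. At the saddle point the reacting atoms form a ring of six atoms: H6, O6, C1, C3, C8 and N4.

What do the other three changes make? C1-O6 rises to a double bond, C8-C3 rises to a double bond, and N4-C8 drops to a single bond. The new carbonyl group at C1 gives formamide, `NC=O`, with its amino group and hydrogen kept. The other product is an aminoallene, `C=[C:3]=[CH:8][NH2:4]`: C3 now stands between two double bonds, and N4 has become an amino group on C8.

The geometries come from B3LYP-D3(BJ)/def2-SVP; the barriers, electronic energies in the gas phase, count from the minimum at the reactant end of the path.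

At M06-2X/def2-TZVP this step's barrier is 38.8 kcal/mol, at ωB97M-V/def2-TZVP 39.2 kcal/mol: a move by +0.4 kcal/mol. The 31 steps of its class computed alike show +0.5 kcal/mol in the median for that change, eight of ten between -0.1 kcal/mol and +1.4 kcal/mol: this step lies inside that span. The class's median move, +0.5 kcal/mol, is small: what counts on a next step of this class computed alike is the allowance: the barrier at M06-2X/def2-TZVP with the median added came within 0.9 kcal/mol of the barrier at ωB97M-V/def2-TZVP in eight of ten or more of these steps. For this step the sum is 39.3 kcal/mol and the barrier at ωB97M-V/def2-TZVP 39.2 kcal/mol: 0.1 kcal/mol apart, within the allowance; without the median added the miss is 0.4 kcal/mol; this step is one of the 31 steps counted.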